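Note to self, so I can redo this one from the structures alone. The forecaster could see the two structures, the bonds that change, the level, the medium and what was asked, and it could see no number from the calculation.

The reaction as drawn is `CS(=O)(=O)[N:2]=[N+:3]=[N-:7].CCOC(=O)[C:4]#[CH:1]>>CCOC(=O)[c:4]1[n:2](S(C)(=O)=O)[n:3][n:7][cH:1]1`.

As drawn, from left to right, this step is a 1,3-dipolar cycloaddition of an azide to an alkyne.

Partner A is `CS(=O)(=O)[N:2]=[N+:3]=[N-:7]`, which bears N2, N3 and N7, and partner B is `[CH:1]#[C:4]C(=O)OCC`, which bears C1 and C4.

Reading the labels: N2 is the azide nitrogen bonded to the sulfonyl group, N3 is the central nitrogen and N7 is the terminal one. C4 is the alkyne carbon bonded to the ester group, and C1 is the alkyne carbon that bears hydrogen. As drawn, N2-C4 forms and N7-C1 forms. The product is drawn with a five-membered ring of three nitrogens and two carbons. The sulfonyl group ends up on a ring nitrogen, and the ester sits on the neighbouring ring carbon.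

Now the forecast. The forecaster expected the sulfonyl group on N2 and the ester on C4 to withdraw electrons. Two such partners should interact less well than a matched pair, so the barrier should sit somewhat above that of a plain azide with a plain alkyne. The forecaster mistakenly reasoned that N7 would carry the largest nucleophilic coefficient of the dipole, which in an azide lies on the substituted nitrogen, here N2. It reasoned that C1 would be the most electrophilic carbon of partner B. On the forecaster's premise about N7, that pairing should make N7-C1 the shorter of the two forming bonds. The forecaster expected N2-C4 to be noticeably longer, with an electronic mismatch between the nitrogen bearing the sulfonyl group and the carbon bearing the ester. It guessed a definite distance for each of the two bonds. The forecaster judged the ring closure to be strongly exothermic, so the transition state should come early. Both forming bonds should then be far from their final lengths. The forecaster judged that the poor match would push the barrier up and, on its mistaken premise, that the alignment of N7 toward C1 would help, and it guessed one value for the electronic barrier.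

So, how far apart are the reacting atoms? At the transition state the optimised structure has an N2-C4 distance of 2.21 Å at the transition state. The forecast of 2.38 Å for N2-C4 is 0.17 Å longer than the calculated value. The hydrogen-bearing carbon sits at an N7-C1 distance of 2.07 Å. The forecast of 2.15 Å for N7-C1 is 0.08 Å longer than the calculated value and counts as a hit. For scale, the product end of the path has an N2-C4 distance of 1.37 Å at the product end of the path and an N7-C1 distance of 1.36 Å.

Next question: how far have the bonds come? By bond order is meant the Wiberg bond order in the IAO basis, by charge the IAO charge, at B3LYP-D3(BJ)/def2-SVP. Back at the transition state, the structure has N2-C4 with a bond order of 0.25 at the transition state and N7-C1 with a bond order of 0.36. Inside the partners it has N3-N7 with a bond order of 2.12 and C4-C1 with a bond order of 2.48. N2-C4 stands at 21% of its change in bond order, and N7-C1 stands at 27% of its change in bond order. The two forming bonds have made 24% of their change in bond order on average; the blind forecast that the transition state would be early holds: the transition state is early.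

What does the motion over the top look like? The path has a single stage, and the transition state carries a single imaginary frequency of 429i cm-1. N2-C4 makes up 33% of the stretching of the two forming bonds in the imaginary mode, and N7-C1 makes up 67% of the stretching of the two forming bonds in the imaginary mode.

Energies come last. Here the level is ωB97M-V/def2-TZVP//B3LYP-D3(BJ)/def2-SVP in the gas phase, energies are told in electronic energy and a barrier is measured from the separated molecules, save where something else is named. On the cost side stands 23.7 kcal/mol of electronic energy to distort partner A into its transition-state shape at B3LYP-D3(BJ)/def2-SVP in the gas phase. Beside it stands 8.2 kcal/mol of electronic energy to distort partner B into its transition-state shape at B3LYP-D3(BJ)/def2-SVP in the gas phase. The distorted pair then shows an electronic interaction energy of -23.3 kcal/mol between the two distorted partners at the transition state at B3LYP-D3(BJ)/def2-SVP in the gas phase. The whole step comes with a reaction energy of -66.8 kcal/mol between the separate, relaxed molecules of the two sides, in electronic energy at ωB97M-V/def2-TZVP//B3LYP-D3(BJ)/def2-SVP in the gas phase. For the climb itself, the calculation has a barrier that comes to 8.5 kcal/mol above the separated molecules, in electronic energy at B3LYP-D3(BJ)/def2-SVP in the gas phase. The second figure for it is a barrier that comes to 16.7 kcal/mol above the separated molecules, in electronic energy at ωB97M-V/def2-TZVP//B3LYP-D3(BJ)/def2-SVP in the gas phase. The blind forecast of 19.5 kcal/mol for the barrier in electronic energy above the separated molecules at ωB97M-V/def2-TZVP//B3LYP-D3(BJ)/def2-SVP in the gas phase lies 2.8 kcal/mol over the calculated value.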